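`C/[N:3]=[C:7](C)\[C:6](N)=[CH:1]\O`

The bonds to be made and broken lie among C1, N3, C6 and C7, in the step `C/[N:3]=[C:7](C)\[C:6](N)=[CH:1]\O>>C[N:3]1[C:7](C)=[C:6](N)[CH:1]1O`. Steps of two public data sets, computed anew, with the same pattern of forming, breaking and order-changing bonds between the same elements make up its class.

What is the reactant? It is the open chain `C/[N:3]=[C:7](C)\[C:6](N)=[CH:1]\O`, neutral as drawn, with no formal charge on any atom. N3 carries a double bond to C7, C7 a single bond to C6, and C6 a double bond to C1. One end of the chain is thus an imine nitrogen, the other an enol carbon.

What sits at the reacting atoms? N3 bears a methyl group, and C7 bears a second methyl group. C6 bears an amino group. C1 bears a hydroxyl group and one hydrogen.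

Which bonds change, and how? C1-N3 forms and joins the two ends of the chain. C6-C1 drops to a single bond. C6-C7 rises to a double bond. C7-N3 drops to a single bond. No group leaves, no hydrogen moves and no bond breaks outright, so reactant and product are isomers.

What shape do the reacting atoms take at the saddle point? There N3, C7, C6 and C1 form a ring of four atoms.

What is new in the product `C[C:7]1=[C:6](N)[CH:1](O)[N:3]1C`? A four-membered ring runs from N3 through C1, C6 and C7 back to N3, and its one double bond lies between C6 and C7. N3 now bears three single bonds, to C1, C7 and its methyl group. C1 now bears four single bonds, and its hydroxyl group and N3 stand on the same carbon.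

Geometries from B3LYP-D3(BJ)/def2-SVP; on them electronic energies in the gas phase, barriers from the minimum at the reactant end of the path.

48.0 kcal/mol at M06-2X/def2-TZVP, 46.0 kcal/mol at ωB97M-V/def2-TZVP: this step's barrier moves by -2.0 kcal/mol between the two. Among the 261 steps of its class computed alike the median move is -1.6 kcal/mol; between -2.2 kcal/mol and -1.2 kcal/mol lie eight of ten: this step lies inside that span. What to allow for on a next step of this class computed alike: 0.6 kcal/mol around the barrier at M06-2X/def2-TZVP with the class's median added, as in eight of ten or more of these steps. For this step too the sum came within the allowance: 46.4 kcal/mol, 0.4 kcal/mol from its barrier at ωB97M-V/def2-TZVP; with nothing added the two barriers lie 2.0 kcal/mol apart; this step is itself among the 261 steps counted.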